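What can be read off the drawing before any energy is trusted? In `CC(=O)OC[CH2:9][C:8](=O)[CH:2]=[N+:7]=[N-:6]` the carbon C8 bears a carbonyl oxygen and sits between the methylene C9 and the diazo carbon C2. C2 carries one hydrogen and the nitrogen N7, which is bonded in turn to the terminal N6. On the other side of C9 lies a further methylene, and then the oxygen of an acetate ester group, away from the reacting atoms.

Which bonds have to change to reach `CC(=O)OC[CH2:9][CH:2]=[C:8]=O` and `[N:7]#[N:6]`? C2-N7 breaks, N7-N6 rises to a triple bond, and the two nitrogen atoms leave as a molecule of their own. C9-C8 breaks and C9-C2 forms, so the methylene moves from the carbonyl carbon to its neighbour. C8-C2 rises to a double bond, and C8 ends as the middle atom of a ketene. The whole change is drawn as `CC(=O)OC[CH2:9][C:8](=O)[CH:2]=[N+:7]=[N-:6]>>CC(=O)OC[CH2:9][CH:2]=[C:8]=O.[N:7]#[N:6]`.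

A barrier means nothing until its convention is fixed. What is counted, and from where? Throughout, energies are given in electronic energy at B3LYP-D3(BJ)/def2-SVP in the gas phase, unless something else is named, and a barrier is counted from the reactant at its lowest located minimum. That level is also the one at which the saddle point and the minima were optimised; the other two levels are single points on those geometries.

How high is the saddle point, and how does the number read at each of the three levels? As the computation has it, on the geometries optimised at B3LYP-D3(BJ)/def2-SVP, the saddle point's and those of the minima on both sides, the barrier in electronic energy above the reactant at its lowest located minimum in the gas phase comes to 44.8 kcal/mol at B3LYP-D3(BJ)/def2-SVP, 40.4 kcal/mol at M06-2X/6-31G(d) and 38.3 kcal/mol at ωB97X-D/6-311+G(d,p).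

What does the step give back once the nitrogen molecule is free? At the geometry's own level the result is a reaction energy of -22.2 kcal/mol in electronic energy between the separate, relaxed molecules of the two sides at B3LYP-D3(BJ)/def2-SVP in the gas phase. The next level yields a reaction energy of -28.5 kcal/mol in electronic energy between the separate, relaxed molecules of the two sides at M06-2X/6-31G(d)//B3LYP-D3(BJ)/def2-SVP in the gas phase. The third returns a reaction energy of -30.3 kcal/mol in electronic energy between the separate, relaxed molecules of the two sides at ωB97X-D/6-311+G(d,p)//B3LYP-D3(BJ)/def2-SVP in the gas phase.

What remains to ask is the shift of the barrier against the geometry's own level. For the one single-point level, going from B3LYP-D3(BJ)/def2-SVP to M06-2X/6-31G(d)//B3LYP-D3(BJ)/def2-SVP, in electronic energy in the gas phase, lowers the barrier, counted from the reactant at its lowest located minimum, by 4.4 kcal/mol. For the other, going from B3LYP-D3(BJ)/def2-SVP to ωB97X-D/6-311+G(d,p)//B3LYP-D3(BJ)/def2-SVP, in electronic energy in the gas phase, lowers the barrier, counted from the reactant at its lowest located minimum, by 6.5 kcal/mol.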